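`C=C/[CH:4]=[N+:3](/C)[O-:1].O=C/[CH:9]=[CH:7]/C(F)(F)F>>C=C[C@H:4]1[N:3](C)[O:1][C@@H:7](C(F)(F)F)[C@@H:9]1C=O`

`C/[CH:4]=[N+:3](/C)[O-:1].O=C/[CH:9]=[CH:7]/C(F)(F)F>>C[C@H:4]1[N:3](C)[O:1][C@@H:7](C(F)(F)F)[C@@H:9]1C=O`

Taken from left to right as drawn, each of the two reactions is a 1,3-dipolar cycloaddition of a nitrone to an alkene.

Single change between the two: the group on C4, a vinyl group in the vinyl member and a methyl group in the methyl member. Left-hand side, for each member: two separate molecules. One is the nitrone, with C4 double-bonded to N3, a positive charge on N3, which carries a methyl group of its own, and a negative charge on O1, singly bonded to N3. The other is the alkene, with C9 double-bonded to C7, a formyl group on C9 and a trifluoromethyl group on C7. Right-hand side, for each member: one molecule, with a ring of five atoms running C4, N3, O1, C7, C9 and back to C4. The charges on N3 and O1 are gone. Two bonds are new on this side: C4-C9 forms and O1-C7 forms. C4-N3 drops to a single bond. C9-C7 drops to a single bond. Now the varied group. On the left-hand side it sits directly on C4, an atom whose bonds change. On the right-hand side it sits on that same atom, now a ring carbon bonded to N3 and C9.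

Reactants and products keep their gas-phase structures, and the solvent model is applied to these in a single-point calculation; a reaction energy is, for both members, the difference between the separate, relaxed molecules of the two sides, left-hand side subtracted from right-hand side; reaction energies are ranked with their signs, the more negative being the lower, and not ranked at 1.0 kcal/mol or less apart; the level B3LYP-D3(BJ)/def2-SVP and electronic energy are common to the four reaction energies.

For the reaction energy in the gas phase the calculation returns -24.2 kcal/mol for the vinyl member and -29.2 kcal/mol for the methyl member, so that the methyl member lies 5.0 kcal/mol lower.

The reaction energies in a conductor-like polarizable continuum model of toluene are -21.8 kcal/mol (the vinyl member) and -26.9 kcal/mol (the methyl member): the methyl member is lower in reaction energy by 5.1 kcal/mol.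

The methyl member's reaction energy less the vinyl member's equals the energy of an exchange on paper, in which the methyl member's reaction runs forwards and the vinyl member's backwards.

The vinyl member's reaction energy shifts by +2.4 kcal/mol between the gas phase and the conductor-like model of toluene; the methyl member's shifts by +2.3 kcal/mol; the difference was -5.0 kcal/mol and becomes -5.1 kcal/mol: a change of 0.1 kcal/mol.

In this class, where 542 pairs of 654 reactions are counted, a pair's difference changes by a median of 0.4 kcal/mol, against 2.2 kcal/mol for a reaction energy alone, both as sizes; in eight pairs out of ten the change is 0.8 kcal/mol or less; 389 pairs can be ranked in the gas phase, and in the conductor-like model of toluene the ranking is unchanged in 359, reversed in none and lost, as too close, in 30; this pair was itself counted for the class.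

For a pair of the class that was not counted, the difference in the conductor-like model of toluene can be put equal to the one in the gas phase, a rule that is off by 0.8 kcal/mol or less eight times out of ten; in 359 of the 389 ranked pairs the lower member stays the same; single reaction energies are shifted at least twice as much, 2.2 kcal/mol against 0.4 kcal/mol in the median; the accuracy of the continuum model is not what these counts test.

For this pair the rule is off by 0.1 kcal/mol, a miss within the 0.8 kcal/mol that covers eight pairs in ten; the ranking is the same both times: the methyl member lies lower in the gas phase and in the conductor-like model of toluene.

How often such an estimate holds was counted on some computed cases of the class; for further cases it may hold less often.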